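`C[C@@H:9](C(=O)C(F)(F)F)[c:2]1[n:8][o:5][c:7](=O)[o:3]1>>C[C@@H:9](C(=O)C(F)(F)F)[N:8]=[C:2]=[O:3].O=[C:7]=[O:5]`

`C[C@H:9](c1ccc([N+](=O)[O-])cc1)[c:2]1[n:8][o:5][c:7](=O)[o:3]1>>C[C@H:9](c1ccc([N+](=O)[O-])cc1)[N:8]=[C:2]=[O:3].O=[C:7]=[O:5]`

The pair shown is made of two reactions of a single class: from left to right as drawn, a loss of carbon dioxide from a dioxazolone to an isocyanate (the Lossen type) each time.

Same in both, the trifluoroacetyl member (drawn first) and the 4-nitrophenyl member (drawn second): the left-hand side is one molecule, a five-membered dioxazolone ring with a carbonyl oxygen outside the ring and a carbon substituent attached. By labels, the ring runs C2, N8, O5, C7, O3 and closes back on C2. The exocyclic oxygen sits on C7. The attached carbon is C9, bonded to C2 and also carrying a methyl group and a hydrogen. The right-hand side is two molecules. One is carbon dioxide, made of C7, O5 and the exocyclic oxygen. The other is the isocyanate, where C9 carries the chain N8, C2, O3. New on the right is the C9-N8 bond. Gone from the left are C9-C2, N8-O5 and C7-O3. C2-O3 rises to a double bond, and O5-C7 rises to a double bond.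

The one changed group is the one on C9. In the trifluoroacetyl member it is a carbonyl bearing a trifluoromethyl group, joined to C9 through the carbonyl carbon. In the 4-nitrophenyl member it is a benzene ring with a nitro group para to C9, joined through a ring carbon. On both sides of each reaction this group sits directly on C9, an atom whose bonds change: next to C2 on the left, next to N8 on the right.

Right-hand side less left-hand side, taken between the separate, relaxed molecules of the two sides: that is either member's reaction energy; structures are not part of the comparison: reactants and products are the gas-phase ones in both media; two reaction energies within 1.0 kcal/mol of each other are too close to call; otherwise the more negative one is named as the lower; only the medium changes; the reaction energies stay electronic and at B3LYP-D3(BJ)/def2-SVP.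

In the gas phase, -42.6 kcal/mol is computed as the reaction energy of the trifluoroacetyl member, -40.9 kcal/mol as that of the 4-nitrophenyl member; the two differ by 1.7 kcal/mol, with the trifluoroacetyl member the lower.

The reaction energies in a conductor-like polarizable continuum model of toluene are -42.2 kcal/mol (the trifluoroacetyl member) and -40.1 kcal/mol (the 4-nitrophenyl member); the two differ by 2.1 kcal/mol, with the trifluoroacetyl member the lower.

Subtracting the trifluoroacetyl member's reaction energy from the 4-nitrophenyl member's gives the energy of a formal exchange: the 4-nitrophenyl member's reaction forwards, the trifluoroacetyl member's backwards.

The trifluoroacetyl member's reaction energy shifts by +0.4 kcal/mol between the gas phase and the conductor-like model of toluene; the 4-nitrophenyl member's shifts by +0.8 kcal/mol: the difference goes from +1.7 kcal/mol to +2.1 kcal/mol, a change of 0.4 kcal/mol.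

For this class the count runs over 269 pairs, which draw on 190 reactions: one reaction energy shifts by 0.6 kcal/mol and a pair's difference by 0.1 kcal/mol (median sizes); in eight pairs out of ten the difference changes by 0.3 kcal/mol at most; a lower member can be named in the gas phase in 104 pairs: in the conductor-like model of toluene the same member is lower in 100, the other in none, and the call is too close in 4; this pair is part of that count.

If a further pair from the class is to be judged, the difference in the gas phase is kept as the estimate in the conductor-like model of toluene, with 0.3 kcal/mol either way covering eight cases out of ten; in 100 of the 104 ranked pairs the lower member stays the same; one reaction energy alone shifts by 0.6 kcal/mol in the median, at least double the 0.1 kcal/mol of a difference; the accuracy of the continuum model is not what these counts test.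

In this pair the difference changes by 0.4 kcal/mol, outside the rule's 0.3 kcal/mol; the trifluoroacetyl member stays the lower member, in the gas phase and in the conductor-like model of toluene.

How often such an estimate holds was counted on some computed cases of the class; for further cases it may hold less often.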